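The reaction `CO/[C:6]([CH:1]=[CH2:2])=[CH:9]/[C:4](C)=[C:8]=O>>CO[C:6]1=[CH:1][CH2:2][C:8](=O)[C:4](C)=[CH:9]1` has a methoxy group on C6 and a methyl group on C4, while C1 and C9, the two neighbours of C6 along the chain, each carry one hydrogen. As drawn, from left to right, this step is a six-electron ring closure of a dienylketene to a cyclohexa-2,4-dienone. The reactant is an open chain of six carbons that runs C2, C1, C6, C9, C4, C8 and ends in a ketene oxygen on C8. Along this chain stand a vinyl group, C1-C2, attached to C6, a double bond C9-C6, and the ketene unit, in which C4 is doubly bonded to C8 and C8 is doubly bonded to the oxygen. The carbon ends of the chain are C2, a methylene end, and C8, which bears no hydrogen. The product is a six-membered cyclic ketone. C8-C2 is the new bond: it closes the ring, with C8 as the carbonyl carbon and C2 as a ring methylene. Reactant and product are isomers, and no bond between two atoms is gone. C8-C4 drops to a single bond, C9-C6 drops to a single bond, and C1-C2 drops to a single bond. C4-C9 rises to a double bond and C6-C1 rises to a double bond. These two ring double bonds are linked through C9-C6. Electronic energies in the gas phase are used throughout; by reaction energy is meant the difference between the reactant and the product, each at its lowest located minimum; only the level of the energy changes: the geometries are those of B3LYP-D3(BJ)/def2-SVP. From B3LYP-D3(BJ)/def2-SVP to B3LYP-D3(BJ)/def2-TZVP this step's reaction energy goes from -32.3 kcal/mol to -29.3 kcal/mol; that is a shift of +3.0 kcal/mol. In this class, with 127 steps counted, the shift has its median at +3.3 kcal/mol; +2.5 kcal/mol to +4.2 kcal/mol holds eight of ten; this step, one of those counted, lies inside that span. On a further step of the class, add 3.3 kcal/mol to the value at B3LYP-D3(BJ)/def2-SVP, and the result estimates its reaction energy at B3LYP-D3(BJ)/def2-TZVP; the margin is 0.9 kcal/mol (how far the span above reaches from its median); that margin is on the change of level alone. For this step the rule yields -32.3 kcal/mol plus 3.3 kcal/mol, that is -29.0 kcal/mol; the value computed at B3LYP-D3(BJ)/def2-TZVP is -29.3 kcal/mol, a gap of 0.3 kcal/mol, inside the margin.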